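Look at the two structures with me, starting with the methyl member, `C=[C:4]([C:9](C)=O)/[C:8](N)=[N:5]/N`. C4 carries a terminal methylene group, the acyl carbon C9 and the amidine carbon C8. C8 bears an amino group and is doubly bonded to N5, and N5 bears an amino group as well. Now the hydrogen member, `C=[C:4]([CH:9]=O)/[C:8](N)=[N:5]/N`: everything is the same except the group on C9. Where does that group sit? Directly on an atom that changes partners. In the step C9-N5 forms and C9-C4 breaks, and the product of the methyl member is `C=C=C(N)N(N)C(C)=O`. The reacting atoms form a ring of four atoms at the transition state.

What would you guess from the drawings alone? The forecaster reasoned that a methyl group on C9 would feed electron density into the carbonyl group and make that carbon a weaker acceptor for the lone pair of N5. It also reasoned that the methyl group would take up room at a carbon that is partly bonded to two atoms at once. The forecaster expected the hydrogen member to react more easily, with a clear gap between the two barriers.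

You need a convention for the energies: the level is ωB97M-V/def2-TZVP//B3LYP-D3(BJ)/def2-SVP in the gas phase and the energies are given in electronic energy, unless something else is named; a barrier is counted from the minimum at the reactant end of the path. On the question of which member: the blind forecast that the hydrogen member would have the lower barrier does not hold: the barrier in electronic energy above the minimum at the reactant end of the path at ωB97M-V/def2-TZVP//B3LYP-D3(BJ)/def2-SVP in the gas phase for the hydrogen member, 51.4 kcal/mol, is higher than that for the methyl member, 50.3 kcal/mol. As for the size of the gap, the blind forecast of 2.5 kcal/mol for the gap by which the hydrogen member would lie below the other, both barriers taken in electronic energy above the minimum at the reactant end of the path at ωB97M-V/def2-TZVP//B3LYP-D3(BJ)/def2-SVP in the gas phase, came out 3.6 kcal/mol too large. From one member to the other, the barrier in electronic energy above the minimum at the reactant end of the path at ωB97M-V/def2-TZVP//B3LYP-D3(BJ)/def2-SVP in the gas phase of the methyl member lies 1.1 kcal/mol below that of the hydrogen member.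

Now look at each transition state. A word on the yardstick: bond orders are Wiberg bond orders in the IAO basis, at B3LYP-D3(BJ)/def2-SVP. The changed group stands on C9. Take the bond to nitrogen: the share of its change in bond order that C9-N5 has made at the transition state of the hydrogen member, 69%, and that at the transition state of the methyl member, 68%, are about the same. Then the bond to carbon: the share of its change in bond order that C4-C9 has made at the transition state of the hydrogen member, 68%, and the share of its change in bond order that C9-C4 has made at the transition state of the methyl member, 68%, are about the same. How evenly do the two bonds change? In the calculation, the synchronicity at the transition state of the hydrogen member, 0.99, and that at the transition state of the methyl member, 1.00, are about the same. Within one member, C9-N5 and C4-C9 are about equally far along at the transition state of the hydrogen member. As for its place on the path, the transition state is late in both members. And where does the step end? The computed answer is that the reaction energy in electronic energy between the minima at the two ends of the path at ωB97M-V/def2-TZVP//B3LYP-D3(BJ)/def2-SVP in the gas phase for the hydrogen member, 17.7 kcal/mol, and that for the methyl member, 18.0 kcal/mol, are about the same.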